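A forecaster in this case could see the two structures, the bonds that change, the level and the medium, and it could see no number of the calculation. The reaction as drawn is `[N-:2]=[N+:6]=[O:3].C[Si](C)(C)OC[C:9]#[CH:4]>>C[Si](C)(C)OC[c:9]1[o:3][n:6][n:2][cH:4]1`. As drawn, from left to right, this step is a 1,3-dipolar cycloaddition of nitrous oxide to an alkyne. Partner A is `[N-:2]=[N+:6]=[O:3]`, which bears N2, O3 and N6, and partner B is `[CH:4]#[C:9]CO[Si](C)(C)C`, which bears C4 and C9. Two bonds form in this step, O3-C9 and N2-C4, and the product carries a ring of five atoms, O3, N6, N2, C4 and C9. C9 bears the siloxymethyl group, and C4 bears one hydrogen.

The forecaster reasoned that partner A would be a reluctant dipole. It argued that the linear framework would have to bend strongly and that the pi system would be tightly bound. The forecaster judged that partner B would be a weak partner as well. It assumed that the group on C9 would be essentially neutral toward the alkyne. The forecaster concluded that both partners would make the climb a costly one. It thought N2 the more reactive end of partner A. It thought C4 the more accessible carbon of partner B. N2-C4 was therefore expected to be clearly more advanced at the saddle point. O3-C9 was expected to lag because the oxygen end should be less reactive and because C9 should be encumbered by its group. The forecaster inferred that the transition state would be central, with both bonds still long and both partners partly bent.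

Turning to the calculation, along the path the bonds change in one stage. Among the frontier orbitals of the two partners, the gap from the HOMO of partner A to the LUMO of partner B at B3LYP-D3(BJ)/def2-SVP, 9.9 eV, is larger than the gap from the HOMO of partner B to the LUMO of partner A at B3LYP-D3(BJ)/def2-SVP, 6.8 eV. Energies now enter the account, and unless something else is named, an energy here is an electronic energy at ωB97M-V/def2-TZVP on geometries from B3LYP-D3(BJ)/def2-SVP in the gas phase and a barrier is counted from the complex of the two partners. The overall step comes out with a -44.6 kcal/mol reaction energy between the minima at the two ends of the path, in electronic energy at ωB97M-V/def2-TZVP//B3LYP-D3(BJ)/def2-SVP in the gas phase. What the partners pay in distortion is the next item: the electronic distortion energy of partner B at B3LYP-D3(BJ)/def2-SVP in the gas phase, 8.1 kcal/mol, is smaller than that of partner A, 29.8 kcal/mol. Against that cost stands an electronic interaction energy of -16.3 kcal/mol between the two distorted partners at the transition state at B3LYP-D3(BJ)/def2-SVP in the gas phase. The remaining question is the height of the climb itself. Keeping the structures of the saddle point and of the minima on both sides as B3LYP-D3(BJ)/def2-SVP gave them, the barrier in electronic energy above the complex of the two partners in the gas phase is 25.6 kcal/mol at B3LYP-D3(BJ)/def2-SVP, 24.7 kcal/mol at B3LYP/6-31G(d), 23.2 kcal/mol at B3LYP-D3(BJ)/6-31G(d), 26.9 kcal/mol at PBE0-D3(BJ)/def2-TZVP and 30.1 kcal/mol at ωB97M-V/def2-TZVP. The blind forecast of 32.0 kcal/mol for the barrier in electronic energy above the complex of the two partners at ωB97M-V/def2-TZVP//B3LYP-D3(BJ)/def2-SVP in the gas phase turned out 1.9 kcal/mol too high, which counts as a hit.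

The geometry of the saddle point comes next. The optimised structure has an N2-C4 distance of 2.01 Å at the transition state. The forecast of 2.05 Å for N2-C4 turned out 0.04 Å too long, which counts as a hit. The other forming bond comes out with an O3-C9 distance of 2.16 Å. The forecast of 2.45 Å for O3-C9 turned out 0.29 Å too long. For comparison, the product end of the path has an N2-C4 distance of 1.37 Å at the product end of the path and an O3-C9 distance of 1.32 Å.

Lengths alone leave open how the electrons are shared at this point. Charges are IAO charges and bond orders are Wiberg bond orders in the IAO basis, at B3LYP-D3(BJ)/def2-SVP. The two forming bonds show an N2-C4 bond order of 0.39 at the transition state and an O3-C9 bond order of 0.27. The bonds inside the two partners carry an O3-N6 bond order of 1.43, an N6-N2 bond order of 2.12 and a C9-C4 bond order of 2.47. The same structure has a synchronicity of 0.83 at the transition state. Between the partners, partner B has given up 0.10 e of charge at the transition state, and partner A has taken up 0.10 e of charge at the transition state.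

How far along the path does the saddle point stand? N2-C4 stands at 31% of its change in bond order at the transition state, and O3-C9 stands at 22% of its change in bond order. On average the two forming bonds stand at 27% of their change in bond order. The blind forecast that the transition state would be central does not hold: the saddle point is early.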